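Bonds to make and break come straight from the labels in `CC(C)(C)[C:6](=[CH2:8])[CH-:2][N+:9](C)=[CH2:3]>>CC(C)(C)[C:6]1=[CH:2][N:9](C)[CH2:3][CH2:8]1`. The step drawn here, read from left to right, is a 1,5-electrocyclisation of a C-vinyl azomethine ylide. C3-C8 is the new bond, and it closes the ring. No bond breaks outright. The reactant is an open chain: C8 and C6 share a double bond, C6 is singly bonded to C2, C2 is singly bonded to N9, and N9 is double-bonded to C3. Formal charges to note: minus on C2, plus on N9. C3 and C8 are both methylene ends with two hydrogens each, and C2 has one hydrogen. C6 carries a tert-butyl group and N9 a methyl group. Going to the product, C6-C8 drops to a single bond, N9-C3 drops to a single bond, and C2-C6 rises to a double bond. The product is a neutral five-membered ring with no formal charges left. N9 ends with three single bonds: to C2, to C3 and to its methyl group. The new double bond has N9 on C2 and the tert-butyl group on C6. No structure was relaxed in a solvent model: each such model acts on the gas-phase geometries as they are; the zero of every barrier is the reactant at its lowest located minimum; the level is B3LYP-D3(BJ)/def2-SVP throughout, and the kind of energy is electronic. This step's barrier is 10.3 kcal/mol in a conductor-like polarizable continuum model of acetonitrile and 9.7 kcal/mol in the SMD (solvation model based on density) continuum model of acetonitrile, and the shift is -0.6 kcal/mol. Across the 169 steps counted in this class, the barrier shifts by a median of -0.5 kcal/mol, in eight of ten steps by -0.6 kcal/mol to -0.3 kcal/mol; this step is one of the counted; it lies at the lower edge of that span. Turning to a further step of this class, to get the barrier in the SMD model of acetonitrile, take 0.5 kcal/mol off the one in the conductor-like model of acetonitrile, the margin being 0.2 kcal/mol, the farthest that the span runs from its median; that margin is on the change of model alone. Carried out on this step, the rule gives 10.3 kcal/mol less 0.5 kcal/mol, that is 9.8 kcal/mol; in the SMD model of acetonitrile the calculation finds 9.7 kcal/mol; the two lie 0.1 kcal/mol apart, inside the margin; the barrier in the conductor-like model of acetonitrile, left as it is, lies 0.6 kcal/mol from the value computed in the SMD model of acetonitrile.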